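Start with the groups on the reacting atoms in `C[C:6](/[N:2]=[C:1](\C)N)=[C:4](N)N>>C[C:6]1=[N:2][C:1](C)(N)[C:4]1(N)N`.

A carbon-carbon bond forms, a carbon-nitrogen single bond becomes a double bond, a carbon-carbon double bond becomes a single bond and a carbon-nitrogen double bond becomes a single bond: this step and the other members of its class, steps that start from one molecule, taken from a public data set and computed anew, share this pattern of bonds. The sorting looks at the changing bonds and at which of them share an atom, at nothing beyond in the molecule; the members hold up to 10 non-hydrogen atoms.

The reactant, `C[C:6](/[N:2]=[C:1](\C)N)=[C:4](N)N`, is an open chain of four reacting atoms, C4, C6, N2 and C1, with two double bonds, C4-C6 and C1-N2, joined through the single bond C6-N2. At one end of the chain, C4 carries two amino groups and no hydrogen. Next to it, C6 carries a methyl group. N2 carries no group at all: it is bonded to C6 and C1 and to nothing else. At the other end, C1 carries a methyl group and an amino group.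

The step joins these two ends: C4-C1 forms. C4-C6 drops to a single bond, C1-N2 drops to a single bond, and C6-N2 rises to a double bond. The product, `C[C:6]1=[N:2][C:1](C)(N)[C:4]1(N)N`, is a ring of four atoms, closed by the new bond. C4 and C1, now bonded to each other, have four single bonds each: C4 bears its two amino groups, C1 its methyl and amino groups.

Geometries from B3LYP-D3(BJ)/def2-SVP; on them electronic energies in the gas phase, barriers from the minimum at the reactant end of the path. The barrier of this step: 41.4 kcal/mol at M06-2X/def2-TZVP; 39.2 kcal/mol at ωB97M-V/def2-TZVP; the move, -2.2 kcal/mol. For that change the class's median is -2.1 kcal/mol over 289 steps computed alike; eight of ten lie between -2.8 kcal/mol and -1.5 kcal/mol; this step lies inside that span. For a next step of this class computed alike, add the class's median to its barrier at M06-2X/def2-TZVP and allow 0.7 kcal/mol either way for the barrier at ωB97M-V/def2-TZVP: eight of ten or more of the counted steps lay inside. This step's own barriers, 41.4 kcal/mol at M06-2X/def2-TZVP and 39.2 kcal/mol at ωB97M-V/def2-TZVP, differ by 2.2 kcal/mol; the sum with the median, 39.3 kcal/mol, is 0.1 kcal/mol off, within the allowance. This step belongs to the 289 steps counted.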